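`[CH2:8]=[N+:6]=[N-:2].CC(C)[C:9](C)=[CH2:5]>>CC(C)[C@@:9]1(C)[N:2]=[N:6][CH2:8][CH2:5]1`

`[CH2:8]=[N+:6]=[N-:2].C[C:9]([N+](=O)[O-])=[CH2:5]>>C[C@@:9]1([N+](=O)[O-])[N:2]=[N:6][CH2:8][CH2:5]1`

Each of the two reactions drawn here, read from left to right, is a 1,3-dipolar cycloaddition of a diazo compound to an alkene.

The two structures differ at one site: the isopropyl member has an isopropyl group on C9 where the nitro member has a nitro group, joined through its nitrogen, and C9 is an atom that gains a bond in the reaction. In each member the diazo compound is diazomethane, a chain of C8, N6 and N2 with a formal positive charge on N6 and a formal negative charge on N2. Each alkene has a terminal methylene carbon, C5, double-bonded to C9, and C9 also bears a methyl group. Two bonds form, C8-C5 and N2-C9, and no bond breaks as drawn; C8-N6 drops to a single bond, and C5-C9 drops to a single bond. Each product is a five-membered ring of C9, N2, N6, C8 and C5, with a double bond between N2 and N6.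

All barriers here are electronic energies in the gas phase; no structure is optimised anew for either level: the geometries are those of B3LYP-D3(BJ)/def2-SVP; a barrier means, for both members, the height above the separated molecules; gaps of 1.0 kcal/mol or less are left uncalled. At B3LYP/def2-SVP, the isopropyl member has a barrier of 20.5 kcal/mol and the nitro member one of 11.8 kcal/mol; the gap is 8.7 kcal/mol, and the lower barrier is the nitro member's. At B3LYP-D3(BJ)/def2-SVP the calculation gives 13.4 kcal/mol for the isopropyl member and 5.6 kcal/mol for the nitro member; the gap is 7.8 kcal/mol, and the lower barrier is the nitro member's. The change from B3LYP/def2-SVP to B3LYP-D3(BJ)/def2-SVP moves the isopropyl member's barrier by -7.1 kcal/mol and the nitro member's by -6.2 kcal/mol; the nitro member's barrier less the isopropyl member's makes a gap of -8.7 kcal/mol before the change and of -7.8 kcal/mol after, a move of 0.9 kcal/mol. Taking the counted pairs of the class together, 122 pairs of 139 reactions, the same change of level moves a barrier by 7.0 kcal/mol in the median and a pair's gap by 0.5 kcal/mol, sizes without sign; eight of ten gaps move by 1.1 kcal/mol or less; where the gap is called at B3LYP/def2-SVP, in 102 pairs, the order holds at B3LYP-D3(BJ)/def2-SVP in 97, turns in none and is too close to call in 5; the count takes in this pair too. For a further pair of this class, what the gap is at B3LYP/def2-SVP serves as the estimate at B3LYP-D3(BJ)/def2-SVP, and eight of ten stay within 1.1 kcal/mol of that; against a gap's 0.5 kcal/mol, a barrier's own median move is 7.0 kcal/mol: twice as much or more; the 1.1 kcal/mol comes from the spread of the gaps' moves and says nothing of the error of either level. This pair's own move of the gap, 0.9 kcal/mol, lies within the 1.1 kcal/mol that covers eight cases of ten; the nitro member has the lower barrier at B3LYP/def2-SVP and at B3LYP-D3(BJ)/def2-SVP alike: the order holds.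

How often such an estimate holds was counted on some computed cases of the class; for further cases it may hold less often.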